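`[H]/[N:9]=[CH:10]\[CH3:6].C1[CH2:8][CH:2]1[NH2:7]`

How much does the barrier of this one step depend on the level of theory?

Begin with the ring in which the bonds change: at the saddle point the reacting atoms form a ring of eight atoms, running C6, H6, C8, C2, N7, H7, N9, C10 and back to C6. Now take the molecules as drawn. In `[H]/[N:9]=[CH:10]\[CH3:6]`, C10 carries the methyl carbon C6 and is double-bonded to N9. In `[NH2:7][CH:2]1C[CH2:8]1`, N7 sits on C2 of a three-membered ring, and C8 is a neighbour of C2 in that ring.

Two hydrogens change partners. H6 passes from C6 to C8: C6-H6 breaks and C8-H6 forms. H7 passes from N7 to N9: N7-H7 breaks and H7-N9 forms. C2-C8 breaks as well, and the three-membered ring opens. C2-N7 rises to a double bond, C6-C10 rises to a double bond, and C10-N9 drops to a single bond. The products are `[H]/N=C/CC` and `C=CN`.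

The saddle point and the minima on both sides were optimised at B3LYP-D3(BJ)/def2-SVP, and every other level here is a single point on those geometries. What does each other level do to the barrier? What does the barrier come to at each level, and what does the reaction energy come to?

Unless something else is named, an energy here is an electronic energy at B3LYP-D3(BJ)/def2-SVP in the gas phase, and a barrier is counted from the separated molecules. Start with the same basis set: going from B3LYP-D3(BJ)/def2-SVP to B3LYP/def2-SVP//B3LYP-D3(BJ)/def2-SVP, in electronic energy in the gas phase, raises the barrier, counted from the separated molecules, by 6.3 kcal/mol. Now change functional and basis set at once: going from B3LYP-D3(BJ)/def2-SVP to ωB97M-V/def2-TZVP//B3LYP-D3(BJ)/def2-SVP, in electronic energy in the gas phase, raises the barrier, counted from the separated molecules, by 13.0 kcal/mol.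

Now for the barriers themselves: with the saddle point and the minima on both sides kept as optimised at B3LYP-D3(BJ)/def2-SVP, the barrier in electronic energy above the separated molecules in the gas phase comes to 49.1 kcal/mol at B3LYP-D3(BJ)/def2-SVP, 55.4 kcal/mol at B3LYP/def2-SVP and 62.1 kcal/mol at ωB97M-V/def2-TZVP.

Then there is the energy of the whole step. The step has a reaction energy in electronic energy between the separate, relaxed molecules of the two sides at B3LYP-D3(BJ)/def2-SVP in the gas phase that comes to -12.4 kcal/mol. Next comes a reaction energy in electronic energy between the separate, relaxed molecules of the two sides at B3LYP/def2-SVP//B3LYP-D3(BJ)/def2-SVP in the gas phase that comes to -12.2 kcal/mol. Last comes a reaction energy in electronic energy between the separate, relaxed molecules of the two sides at ωB97M-V/def2-TZVP//B3LYP-D3(BJ)/def2-SVP in the gas phase that comes to -9.3 kcal/mol.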